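`C[C:4](=[O:1])[C:7](C)(C)[O:8]O`

Question: in a series of four alpha-hydroperoxy carbonyl compounds that rearrange to hydroperoxy epoxides, which group on C4 goes with which barrier, and what else changes along with it?

Start with what the drawings show. In every member the carbonyl carbon C4, doubly bonded to O1, is joined to the tertiary carbon C7. C7 carries two methyl groups and, through O8, the hydroperoxy group. The methyl member shows the change in full: `C[C:4](=[O:1])[C:7](C)(C)[O:8]O>>C[C@:4]1([O:8]O)[O:1][C:7]1(C)C`. C4-O8 forms and C7-O1 forms, while C7-O8 breaks, and C4-O1 drops to a single bond. The hydroperoxy group thus moves from C7 to C4, and O1 bridges C4 and C7 in a three-membered ring of the product. The reacting atoms C4, O1, C7 and O8 form a ring of four atoms at the transition state, in each of the four members.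

What differs is the one remaining group on C4. It sits directly on a reacting atom, next to O1 and one bond away from C7. In `C[C:4](=[O:1])[C:7](C)(C)[O:8]O` it is a methyl group, in `C[C:7](C)([O:8]O)[C:4](=[O:1])O` a hydroxy group, in `C[C:7](C)([O:8]O)[C:4](N)=[O:1]` an amino group, and in `C[C:7](C)([CH:4]=[O:1])[O:8]O` a hydrogen atom. As drawn, the members fall into two groups. The hydroxy and the amino member bind C4 to an atom with a lone pair. The methyl and the hydrogen member bind it to carbon or hydrogen.

From the structures alone a forecaster built a ranking. The forecaster pictured C4 as passing through a state with positive character while O1 would have to attack C7 as a nucleophile. It reasoned that the amino group, as the strongest donor, would make O1 the best nucleophile and would steady the electron deficiency at C4, so that the amino member should have the lowest barrier. The hydroxy group was expected to do the same with a less willing lone pair and to come second. The methyl group was thought to give only weak donation and was expected in third place. The hydrogen member, with no donor at all, should then stand highest.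

Now the energies, with the convention stated once: unless something else is named, an energy here is an electronic energy at ωB97M-V/def2-TZVP on geometries from B3LYP-D3(BJ)/def2-SVP in the gas phase, and a barrier is counted from the minimum at the reactant end of the path. On the ranking of the four members, the blind forecast that the barriers would rise in the order the amino member, the hydroxy member, the methyl member and the hydrogen member does not hold: in rising order of the barrier in electronic energy above the minimum at the reactant end of the path at ωB97M-V/def2-TZVP//B3LYP-D3(BJ)/def2-SVP in the gas phase: the hydrogen member, 61.5 kcal/mol, and the methyl member, 62.0 kcal/mol, about the same; the hydroxy member, 68.3 kcal/mol; the amino member, 71.7 kcal/mol. Across the four the calculation has a range of 10.2 kcal/mol between the lowest and the highest value of the barrier in electronic energy above the minimum at the reactant end of the path at ωB97M-V/def2-TZVP//B3LYP-D3(BJ)/def2-SVP in the gas phase in the series.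

How do the saddle points look? Here bond orders are Wiberg bond orders in the IAO basis and charges are IAO charges, at B3LYP-D3(BJ)/def2-SVP. By these measures the transition state is late in all four members. The optimised saddle point has C4-O8 at 1.55 Å and C7-O1 at 2.23 Å and C7-O8 at 2.33 Å at the transition state of the methyl member, and at the transition state of the methyl member, C4-O8 is further along than C7-O1. For the amino member the computed structure shows C4-O8 at 1.56 Å and C7-O1 at 2.24 Å and C7-O8 at 2.35 Å at the transition state of the amino member.

Next the charge on the atom that bears the varied group: in rising order of the charge on C4 at the transition state: the hydrogen member, 0.28 e; the methyl member, 0.40 e; the amino member, 0.48 e; the hydroxy member, 0.55 e. Does the charge on C4 go along with the barrier?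

Among the four members, in four of the five pairs that differ in both, the lower barrier in electronic energy above the minimum at the reactant end of the path at ωB97M-V/def2-TZVP//B3LYP-D3(BJ)/def2-SVP in the gas phase goes with the less positive charge on C4 at the transition state, in the other one with the more positive.

Now the energy of the products relative to the reactants: in rising order of the reaction energy in electronic energy between the minima at the two ends of the path at ωB97M-V/def2-TZVP//B3LYP-D3(BJ)/def2-SVP in the gas phase: the hydrogen member, 18.6 kcal/mol; the methyl member, 19.8 kcal/mol; the amino member, 34.2 kcal/mol, and the hydroxy member, 34.5 kcal/mol, about the same. Does the reaction energy go along with the barrier here?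

Among the four members, in every pair that differs in both, the lower barrier in electronic energy above the minimum at the reactant end of the path at ωB97M-V/def2-TZVP//B3LYP-D3(BJ)/def2-SVP in the gas phase goes with the lower reaction energy between the minima at the two ends of the path; in one further pair the barrier differs though the reaction energy does not.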